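In `O=[CH:3][C:4](=[O:5])[NH:8]O>>O=[CH2:3].O[N:8]=[C:4]=[O:5]` an aldehyde carbon, C3, sits directly on the amide carbonyl carbon C4, and the amide nitrogen N8 carries a hydroxyl group and the hydrogen H8. Sorted by what happens to the bonds, this step stands with steps that start from one molecule, from two public data sets, recomputed at one level, in which likewise a carbon-hydrogen bond forms, a carbon-carbon bond breaks, a hydrogen-nitrogen bond breaks and a carbon-nitrogen single bond becomes a double bond. The sorting looks at the changing bonds and at which of them share an atom, at nothing beyond in the molecule; the members hold up to 9 non-hydrogen atoms. The starting material is one small open-chain molecule, a hydroxamic acid whose carbonyl carbon C4 bears a formyl group. C3 holds the aldehyde oxygen and one hydrogen of its own, C4 holds O5 as its carbonyl oxygen, and N8 is bonded to C4, to H8 and to the hydroxyl oxygen. The hydrogen H8 changes partner: the N8-H8 bond breaks and the C3-H8 bond forms, and this hands H8 from the nitrogen to the aldehyde carbon. The C4-C3 bond breaks, which cuts the two-carbon backbone into two one-carbon fragments. The N8-C4 bond rises to a double bond. Four of the five named atoms form a ring at the saddle point, and the other labelled atom lies outside it. Two molecules come out of the step: formaldehyde, `[CH2:3]=O`, in which C3 now bears two hydrogens, and a hydroxy isocyanate, `[O:5]=[C:4]=[N:8]O`, in which C4 is now the central carbon between N8 and O5. Both barriers count from the minimum at the reactant end of the path, at B3LYP-D3(BJ)/def2-SVP, with geometries and harmonic frequencies of that level, as an ideal gas at 298.15 K and 1 atm; in this class one molecule passes through the saddle point. Three terms lead from the electronic barrier to the free energy of activation: zero-point energy, thermal enthalpy, and minus the temperature times the entropy, each as a change. -5.7 kcal/mol: that is the correction of this step, whose barrier is 82.4 kcal/mol in electronic energy and 76.7 kcal/mol in free energy. Taken alone the entropy term amounts to -0.6 kcal/mol; with one molecule, translation is kept and rotation nearly so, and what changes is vibration. Four in five of 163 counted steps of the class show a correction from -7.4 kcal/mol to -3.5 kcal/mol, median -5.2 kcal/mol; this step's correction lies inside that range. Taking 5.2 kcal/mol off the electronic barrier of each of these steps gave the one in free energy to within 2.2 kcal/mol in at least four cases in five: the margin to keep. Applied here the rule yields 77.2 kcal/mol, the calculation 76.7 kcal/mol; that leaves 0.5 kcal/mol, which is inside the margin.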